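What can be read off the drawing alone? The methoxy member `CO[C:9]1=[CH:7][C@@H:1](C)[C:5](=O)[O:2][CH2:4]1` is a six-membered ring ester. Going round the ring from O2, we pass the carbonyl carbon C5, then C1 with its methyl group, then C7, double-bonded to C9, then C9 with the methoxy group, then the methylene carbon C4, which closes the ring back to O2. The trifluoromethyl member `C[C@@H:1]1[CH:7]=[C:9](C(F)(F)F)[CH2:4][O:2][C:5]1=O` has the same ring and differs only at C9, where the trifluoromethyl group takes the place of the methoxy group.

What must happen is also plain from the drawing: `CO[C:9]1=[CH:7][C@@H:1](C)[C:5](=O)[O:2][CH2:4]1>>CO[C:9](/[CH:7]=[CH:1]/C)=[CH2:4].O=[C:5]=[O:2]`. C1-C5 breaks and C4-O2 breaks in the same step, and carbon dioxide leaves. C1-C7 rises to a double bond, C9-C4 rises to a double bond, O2-C5 rises to a double bond, and C7-C9 drops to a single bond. The varied group sits on C9, an atom of both C7-C9 and C9-C4, and next to C4, the carbon that parts from O2.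

From the structures the forecaster expected positive charge to gather on C4, C9 and C7 as C4 parts from O2, probably wrongly for C9, since an allyl cation carries its charge on its end carbons. The forecaster reasoned, mistakenly, that the lone pairs of the methoxy group would stabilise that charge; the group sits on the middle carbon of the allyl unit, where its lone pairs cannot delocalise the charge. The trifluoromethyl group should pull density away from C9 and C4 and make the saddle point more costly. The forecaster concluded that the methoxy member would have the lower barrier by a clear gap.

Energies are given in electronic energy at ωB97M-V/def2-TZVP//B3LYP-D3(BJ)/def2-SVP in the gas phase, unless something else is named, and a barrier is counted from the reactant at its lowest located minimum. On the direction of the effect, the blind forecast that the methoxy member would have the lower barrier does not hold: the barrier in electronic energy above the reactant at its lowest located minimum at ωB97M-V/def2-TZVP//B3LYP-D3(BJ)/def2-SVP in the gas phase for the methoxy member, 49.5 kcal/mol, is higher than that for the trifluoromethyl member, 45.4 kcal/mol. The blind forecast of 3.0 kcal/mol for the gap by which the methoxy member would lie below the other, both barriers taken in electronic energy above the reactant at its lowest located minimum at ωB97M-V/def2-TZVP//B3LYP-D3(BJ)/def2-SVP in the gas phase, came out 7.1 kcal/mol too large. In the calculation, the barrier in electronic energy above the reactant at its lowest located minimum at ωB97M-V/def2-TZVP//B3LYP-D3(BJ)/def2-SVP in the gas phase of the methoxy member lies 4.1 kcal/mol above that of the trifluoromethyl member. A sceptic asks next whether this hangs on the functional used for the energies. The barrier in electronic energy above the reactant at its lowest located minimum at B3LYP-D3(BJ)/def2-SVP in the gas phase for the trifluoromethyl member, 40.2 kcal/mol, is lower than that for the methoxy member, 43.2 kcal/mol.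

What has to be known about each transition state? Begin with the two bonds that break: C4-O2, at the carbon next to the varied group, and then C1-C5. By bond order is meant the Wiberg bond order in the IAO basis, by charge the IAO charge, at B3LYP-D3(BJ)/def2-SVP. Which of the two has gone further in each member? At the transition state of the methoxy member, C1-C5 is less advanced than C4-O2, and at the transition state of the trifluoromethyl member, C1-C5 is less advanced than C4-O2. How evenly do the bonds change? The synchronicity at the transition state of the methoxy member, 0.68, is smaller than that at the transition state of the trifluoromethyl member, 0.83. Do other measures separate the members? The two members are about the same in the mean share of their change in bond order that the two breaking bonds have made, the charge on C1 and the charge on C5, all at the transition state. And the place of the saddle point along the path? The transition state is central in both members. Where does the step end? The reaction energy in electronic energy between the separate, relaxed molecules of the two sides at ωB97M-V/def2-TZVP//B3LYP-D3(BJ)/def2-SVP in the gas phase for the trifluoromethyl member, 0.2 kcal/mol, is higher than that for the methoxy member, -1.5 kcal/mol.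

That leaves C4 itself, the carbon next to the varied group. The charge on C4 at the transition state of the trifluoromethyl member, -0.08 e, is more positive than that at the transition state of the methoxy member, -0.16 e. Does the charge on C4 go along with the barrier in this pair?

In this pair the lower barrier in electronic energy above the reactant at its lowest located minimum at ωB97M-V/def2-TZVP//B3LYP-D3(BJ)/def2-SVP in the gas phase goes with the less negative charge on C4 at the transition state.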